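Both reactions start from the same partner, `C/[N+:3]([CH2-:2])=[CH:6]/C`. In it N3 stands between the methylene end C2 and C6, and methyl groups sit on N3 and on C6. The other partner is a monosubstituted ethylene, and the two reactions differ there. In `FC(F)(F)[CH:8]=[CH2:5]` the carbon C8 bears the trifluoromethyl group, and in `C[Se][CH:8]=[CH2:5]` the same carbon bears the methylseleno group. C5, the other end of the double bond, bears hydrogens alone.

The two reactions as drawn are `C/[N+:3]([CH2-:2])=[CH:6]/C.FC(F)(F)[CH:8]=[CH2:5]>>C[N:3]1[CH2:2][CH2:5][C@H:8](C(F)(F)F)[C@@H:6]1C` and `C/[N+:3]([CH2-:2])=[CH:6]/C.C[Se][CH:8]=[CH2:5]>>C[Se][C@@H:8]1[C@H:6](C)[N:3](C)[CH2:2][CH2:5]1`. In each, two bonds form, C6-C8 and C2-C5, and a five-membered ring closes. C6-N3 drops to a single bond, and so does C8-C5. The varied group therefore stands directly on an atom that gains a bond.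

What should this group do to the barrier? The forecaster reasoned that the dipole would be strongly electron-rich. It argued that the barrier would then depend chiefly on how low the empty orbital of the alkene would lie. The trifluoromethyl group was expected to draw electron density from C8 and to lower that orbital. Selenium was expected to donate a lone pair into the double bond and to leave a poor acceptor. The forecaster concluded that the trifluoromethyl member would have the lower barrier, and it guessed a figure for the gap.

Unless something else is named, an energy here is an electronic energy at ωB97M-V/def2-TZVP on geometries from B3LYP-D3(BJ)/def2-SVP in the gas phase and a barrier is counted from the separated molecules. The blind forecast that the trifluoromethyl member would have the lower barrier holds: the barrier in electronic energy above the separated molecules at ωB97M-V/def2-TZVP//B3LYP-D3(BJ)/def2-SVP in the gas phase for the methylseleno member, 0.4 kcal/mol, is higher than that for the trifluoromethyl member, -3.5 kcal/mol. As for the size of the gap, the blind forecast of 3.0 kcal/mol for the gap by which the trifluoromethyl member would lie below the other, both barriers taken in electronic energy above the separated molecules at ωB97M-V/def2-TZVP//B3LYP-D3(BJ)/def2-SVP in the gas phase, came out 0.9 kcal/mol too small, which counts as a hit. In the calculation, the barrier in electronic energy above the separated molecules at ωB97M-V/def2-TZVP//B3LYP-D3(BJ)/def2-SVP in the gas phase of the methylseleno member lies 3.9 kcal/mol above that of the trifluoromethyl member.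

What do the two transition states look like? Bond orders are Wiberg bond orders in the IAO basis and charges are IAO charges, at B3LYP-D3(BJ)/def2-SVP. The transition state is early in both members.

The first bond to ask about is the one at the carbon that bears the group. The optimised structures have C6-C8 at 2.63 Å at the transition state of the trifluoromethyl member and C6-C8 at 2.60 Å at the transition state of the methylseleno member.

And at the other end of the alkene? C2-C5 at the transition state of the trifluoromethyl member, 2.47 Å, is longer than that bond at the transition state of the methylseleno member, 2.41 Å. Within each member the two forming bonds can be set side by side: C6-C8 at the transition state of the trifluoromethyl member, 2.63 Å, is longer than C2-C5, 2.47 Å, and C2-C5 at the transition state of the methylseleno member, 2.41 Å, is shorter than C6-C8, 2.60 Å.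

Where does the charge sit? On the carbon that bears the group, the charge on C8 at the transition state of the methylseleno member, -0.33 e, is more negative than that at the transition state of the trifluoromethyl member, -0.26 e. Elsewhere among the reacting carbons, the two members are about the same in the charge on C6, the charge on C2 and the charge on C5, all at the transition state.

Where does each step end? Each ends in its closed ring, and the reaction energy in electronic energy between the separate, relaxed molecules of the two sides at ωB97M-V/def2-TZVP//B3LYP-D3(BJ)/def2-SVP in the gas phase for the trifluoromethyl member, -73.0 kcal/mol, is lower than that for the methylseleno member, -70.5 kcal/mol.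

Last comes the same pair of barriers, from the method that gave the geometries. The barrier in electronic energy above the separated molecules at B3LYP-D3(BJ)/def2-SVP in the gas phase for the methylseleno member, -2.4 kcal/mol, is higher than that for the trifluoromethyl member, -7.7 kcal/mol.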